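In `[N-]=[N+]=Nc1cccc(-c2ccc(Br)cc2)n1`, an azide group and an aryl group sit on a pyridine ring, one on each of the two carbons that flank the ring nitrogen. With labels, the molecule is `Brc1ccc(-c2ccc[c:1]([N:8]=[N+:5]=[N-:6])[n:3]2)cc1`. Ring carbon C1 carries the azide chain, whose atoms run N8, N5, N6 outward: N8 is bonded to C1, N5 is the central atom with the formal positive charge, and N6 is the terminal atom with the formal negative charge. The ring nitrogen N3 is bonded to C1 and carries no substituent. On the other side of N3 lies an unlabelled ring carbon, which bears a phenyl ring with a bromine atom para to the point of attachment. The three remaining carbons of the pyridine ring each carry a hydrogen atom.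

The whole change, within one molecule, is `Brc1ccc(-c2ccc[c:1]([N:8]=[N+:5]=[N-:6])[n:3]2)cc1>>Brc1ccc(-c2ccc[c:1]3[n:8][n:5][n:6][n:3]23)cc1`. The terminal atom of the azide chain attacks the ring nitrogen, and the new bond N3-N6 forms. In the same step, C1-N8 gains double-bond character. Reactant and product are isomers, and no atom leaves the molecule. The product is `Brc1ccc(-c2cccc3nnnn23)cc1`, with labels `Brc1ccc(-c2ccc[c:1]3[n:8][n:5][n:6][n:3]23)cc1`. As drawn, it is a fused bicycle in which a five-membered ring of four nitrogen atoms and one carbon atom shares an edge with a six-membered ring. The atoms C1, N8, N5, N6 and N3 make up the new ring, and the shared edge joins C1 and N3. The former azide chain thus lies entirely within this new ring, and the drawn product carries no formal charges. N3 now has three ring neighbours: C1, N6 and the carbon that bears the aryl group. The bromine-bearing phenyl ring stays on that carbon, directly next to N3.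

As drawn, this reaction is an azide-tetrazole ring closure; a card of that class is counted over 40 such reactions that we have computed ourselves, each with a path that joins its two ends; all of them start from a 2-azidopyridine with a group at position 6. The level is ωB97M-V/def2-TZVP//B3LYP-D3(BJ)/def2-SVP in the gas phase, the energies are electronic, and a barrier counts from the minimum at the reactant end of the path. On the card the middle eight tenths of the barriers run from 19.6 kcal/mol to 22.3 kcal/mol, around a median of 20.2 kcal/mol. As an estimate for a member left out, the median of the others has a mean absolute error of 0.9 kcal/mol; for 88% of the members it lies within two kcal/mol. The card's estimate for this reaction, made without it, comes to 20.2 kcal/mol. Computed for this reaction itself, the barrier is 19.9 kcal/mol. Against the card's middle eight tenths this barrier lies inside the span. The estimate came out 0.3 kcal/mol too high, a miss smaller than the card's mean error of 0.9 kcal/mol. At the saddle point, for N3-N6 eight of ten of the card's reactions have 1.89 Å to 1.98 Å, the card estimates 1.96 Å, and the calculation gives 1.97 Å. The saddle point is early, judged by how far the bond changes have come.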